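The forecaster thought at once of the boron atom. Here is the drawing that we all have on the board: `[CH:1]#[CH:2].c1cc(O[BH:6]Oc2ccoc2)co1>>c1cc(O[B:6](Oc2ccoc2)[CH:1]=[CH2:2])co1`. As drawn, from left to right, this step is a hydroboration of an alkyne by a free monomeric borane, boron and hydrogen adding to one side over four centres. Partner A is `[CH:1]#[CH:2]`, which bears C1 and C2, and partner B is `[BH:6](Oc1ccoc1)Oc1ccoc1`, which bears H6 and B6.

Let us read the drawing slowly. Partner B has B6 bonded to H6 and to two oxygen atoms, and each oxygen leads on to a furan ring. Partner A is a bare triple bond between C1 and C2, with one hydrogen on each carbon. In the product C1-B6 is a new bond, C2-H6 is a new bond, B6-H6 is lost, and C1 and C2 are left joined by a double bond.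

The forecaster reasoned that the lone pairs of the two oxygens would feed the empty orbital on B6. It reasoned that this would damp the Lewis acidity of boron, and it thought that the opening contact with the triple bond should depend on that acidity. The forecaster thought the furan rings would draw on the oxygen lone pairs a little, and it still expected a deactivated boron. The forecaster inferred the height of the climb above the weak complex from that deactivated boron. It expected a climb well above that of a boron with no oxygens on it.

For the saddle point the forecaster pictured a fairly synchronous addition. It expected B6-H6 to be stretched yet still far from broken, and it expected C1-B6 to be partly formed. The forecaster concluded that bond making and bond breaking would stand at a like stage, and that the transition state would be central.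

We turn to the calculation now and take the bonds one at a time, beginning with the bond that has to go. The path opens with B6-H6 at 1.20 Å at the reactant end of the path. At the saddle point we read B6-H6 at 1.26 Å at the transition state. The forecast of 1.34 Å for B6-H6 is 0.08 Å longer than the calculated value and counts as a hit.

Now the bond that boron gains. The optimised structure has C1-B6 at 1.75 Å. The forecast of 1.82 Å for C1-B6 is 0.07 Å longer than the calculated value and counts as a hit. The path closes with C1-B6 at 1.56 Å at the product end of the path. The third contact is C2-H6 at 1.74 Å at the transition state, ending up as C2-H6 at 1.10 Å at the product end of the path.

We need a convention at the board: by bond order is meant the Wiberg bond order in the IAO basis, by charge the IAO charge, at B3LYP-D3(BJ)/def2-SVP. Lengths leave open how far each bond has come, so we turn to those orders. At the saddle point we find a bond order of 0.56 for C1-B6 at the transition state, a bond order of 0.70 for B6-H6 and a bond order of 0.17 for C2-H6. The carbon-carbon link stands at a bond order of 2.31 for C1-C2. Measured against each bond's own change, C1-B6 has made 55% of its change in bond order. B6-H6 has made 27% of its change in bond order, and C2-H6 has made 18% of its change in bond order. On average the three forming and breaking bonds stand at 33% of their change in bond order. The blind forecast that the transition state would be central does not hold: the saddle point is early. The path runs in one stage, and along the path C1-B6 changes before C2-H6. Placing the bonds against each other, at the transition state, C1-B6 is further along than C2-H6, and at the transition state, B6-H6 is less advanced than C1-B6. The addition is thus less synchronous than the forecaster pictured, with the making of C1-B6 ahead of the breaking of B6-H6 rather than at a like stage.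

Which way has charge moved between the two molecules? Partner A has given up 0.26 e of charge at the transition state, and partner B has taken up 0.26 e of charge at the transition state.

We fix one convention for the energies: the level is ωB97M-V/def2-TZVP//B3LYP-D3(BJ)/def2-SVP in the gas phase and the energies are given in electronic energy, unless something else is named; a barrier is counted from the complex of the two partners. The orbitals of the two partners come next. Partner A has the HOMO of partner A at -8.0 eV at B3LYP-D3(BJ)/def2-SVP and the LUMO of partner A at 1.0 eV at B3LYP-D3(BJ)/def2-SVP. Partner B has the HOMO of partner B at -6.2 eV at B3LYP-D3(BJ)/def2-SVP and the LUMO of partner B at -0.3 eV at B3LYP-D3(BJ)/def2-SVP. The gap from the HOMO of partner A to the LUMO of partner B at B3LYP-D3(BJ)/def2-SVP, 7.7 eV, is larger than the gap from the HOMO of partner B to the LUMO of partner A at B3LYP-D3(BJ)/def2-SVP, 7.2 eV.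

Then comes the cost of the change of shape. The electronic distortion energy of partner B at B3LYP-D3(BJ)/def2-SVP in the gas phase, 36.1 kcal/mol, is larger than that of partner A, 6.4 kcal/mol. Next on the board is an electronic interaction energy of -19.0 kcal/mol between the two distorted partners at the transition state at B3LYP-D3(BJ)/def2-SVP in the gas phase. Looking down the whole path, we write a reaction energy in electronic energy between the minima at the two ends of the path at ωB97M-V/def2-TZVP//B3LYP-D3(BJ)/def2-SVP in the gas phase that comes to -46.4 kcal/mol. The calculation puts the climb at a barrier of 23.4 kcal/mol in electronic energy above the separated molecules at B3LYP-D3(BJ)/def2-SVP in the gas phase. For the height we care about here, we have a barrier of 29.2 kcal/mol in electronic energy above the complex of the two partners at ωB97M-V/def2-TZVP//B3LYP-D3(BJ)/def2-SVP in the gas phase. The blind forecast of 22.0 kcal/mol for the barrier in electronic energy above the complex of the two partners at ωB97M-V/def2-TZVP//B3LYP-D3(BJ)/def2-SVP in the gas phase lies 7.2 kcal/mol under the calculated value.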